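The donor molecule `O=[CH:9][OH:8]` has one carbon, C9. That carbon carries the hydrogen H9, a doubly bonded oxygen, and the hydroxyl oxygen O8, which in turn carries H8. The other molecule, `O[C:1](O)=[O:5]`, also has one carbon, C1. It bears two hydroxyl groups and the doubly bonded oxygen O5.

Which bonds must change? The whole step is `O=[CH:9][OH:8].O[C:1](O)=[O:5]>>O=[C:9]=[O:8].O[CH:1](O)[OH:5]`. C1-H9 forms and H8-O5 forms. C9-H9 breaks and O8-H8 breaks. C9-O8 rises to a double bond, and C1-O5 drops to a single bond. The products are `O=[C:9]=[O:8]` and `O[CH:1](O)[OH:5]`, the latter a carbon with three hydroxyl groups and one hydrogen. The reacting atoms C9, H9, C1, O5, H8 and O8 close a ring of six atoms at the transition state.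

What would one expect from the structures alone? The forecaster reasoned that the lone pairs of the two hydroxyl groups on C1 feed electron density into the double bond to O5, so that C1 should take up H9 only poorly. It reasoned that saturating C1 would cost this stabilisation and that the product side should lie above the reactant side. The forecaster thought that C9 would release H9 reluctantly until the fragment could open into its linear product. A high barrier and a late transition state were therefore expected. The forecaster argued that H8 would move cheaply from O8 toward O5 and that positive character on C1 should then draw H9 across. The path was thus expected to run in two stages, with O8-H8 changing before C1-H9.

Two conventions are needed for following the path. On the energies, what follows is electronic energy at B3LYP-D3(BJ)/def2-SVP in the gas phase wherever nothing else is named, with each barrier counted from the complex of the two partners. On the bonds, the charges are IAO charges and the bond orders are of Wiberg's kind, in the IAO basis.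

Where do the two hydrogens stand near the reactant end? In the calculation, at 2% of the stretch of the path in which the bonds change the electronic energy at B3LYP-D3(BJ)/def2-SVP in the gas phase is 22.9 kcal/mol above the complex of the two partners, with C1-H9 at 1.81 Å (bond order 0.06), H8-O5 at 1.51 Å (0.16), C9-H9 at 1.10 Å (0.86), O8-H8 at 1.00 Å (0.70).

How high is the top of the path? The climb comes out as a 45.7 kcal/mol barrier in electronic energy above the complex of the two partners at B3LYP-D3(BJ)/def2-SVP in the gas phase. A second level on the same geometry yields a 51.1 kcal/mol barrier in electronic energy above the complex of the two partners at ωB97M-V/def2-TZVP//B3LYP-D3(BJ)/def2-SVP in the gas phase. The blind forecast of 40.0 kcal/mol for the barrier in electronic energy above the complex of the two partners at B3LYP-D3(BJ)/def2-SVP in the gas phase was 5.7 kcal/mol too low.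

Where along the path does that top lie? The computed answer is that the transition state lies at 39% of the stretch of the path in which the bonds change. Regarding its position, the blind forecast that the transition state would be late does not hold: judged by how far the bond changes have come, the transition state is central.

How do the four bonds to hydrogen stand relative to one another? For the bond from H8 to its new oxygen, H8-O5 reaches half of its change at 32% of the stretch of the path in which the bonds change. For the bond from H9 to its new carbon, C1-H9 reaches half of its change at 43% of that stretch. The sequence: the blind forecast that O8-H8 would change before C1-H9 along the path stays open: the calculation does not settle it. As to the shape of the path, the forecast that the path would run in two stages does not hold: the path runs in one stage.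

What remains to look at is the product side, where both hydrogens sit close to their new partners and the old contacts to C9 and O8 have stretched. There, at 76% of the stretch of the path in which the bonds change the electronic energy at B3LYP-D3(BJ)/def2-SVP in the gas phase is 31.8 kcal/mol above the complex of the two partners, with C1-H9 at 1.13 Å (bond order 0.81), H8-O5 at 0.97 Å (0.76), C9-H9 at 1.73 Å (0.10), O8-H8 at 1.61 Å (0.11).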